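`CC(C)(C)[C:2]1=[CH:8][C@:9]2(Cl)[C:4](=O)[O:11][C@H:10]1[CH:5]=[CH:3]2`

The bonds at issue, C9-C4 and C10-O11, are named by the labels of the reaction as drawn, `CC(C)(C)[C:2]1=[CH:8][C@:9]2(Cl)[C:4](=O)[O:11][C@H:10]1[CH:5]=[CH:3]2>>O=[C:4]=[O:11].CC(C)(C)[c:2]1[cH:10][cH:5][cH:3][c:9](Cl)[cH:8]1`. As drawn, from left to right, this step is a retro-Diels-Alder loss of carbon dioxide from the bicyclic adduct of a 2-pyrone and an alkyne. The reactant is a bicycle whose bridgeheads are C9 and C10, linked by three bridges of two atoms each. C9 carries the chlorine atom and C10 a hydrogen. One bridge is the ester unit: C4, which bears the carbonyl oxygen, is bonded to C9, and O11 is bonded to C10. The second bridge is the double bond between C8 and C2, with C8 bonded to C9, C2 bonded to C10, and a tert-butyl group on C2. The third is the double bond between C3 and C5, with C3 bonded to C9 and C5 bonded to C10. Two bonds break, C9-C4 and C10-O11, and the ester bridge leaves as carbon dioxide, in which O11-C4 gains double-bond character. The other product keeps the six-membered carbon ring, now a benzene ring through C9, C8, C2, C10, C5 and C3, in which C9 bears chlorine and C10 hydrogen as their one substituent each. In this class one molecule passes through the saddle point; its barriers here are measured from the reactant at its lowest located minimum, at B3LYP-D3(BJ)/def2-SVP, gas phase, on that level's own geometries and harmonic frequencies. Vibrations keep half a quantum each even at absolute zero: the zero-point energy; its change on the way to the saddle point goes into the barrier. The electronic barrier of this step, 14.6 kcal/mol, becomes 13.0 kcal/mol with zero-point energy: the correction amounts to -1.6 kcal/mol. The class is counted over 356 steps: their median correction is -1.7 kcal/mol, and four in five of them fall between -1.9 kcal/mol and -1.5 kcal/mol; the step told here lies inside that range. The rule to carry over: electronic barrier less 1.7 kcal/mol gives the barrier with zero-point energy, within 0.2 kcal/mol for at least four in five counted steps. For this step the median correction gives 12.9 kcal/mol, the computed barrier 13.0 kcal/mol: a gap of 0.1 kcal/mol, inside the margin.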